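How high is the barrier for this step? Before the answer, look at the drawing.

`[Pd:1](<-[P:5](C)(C)C)([Br:3])[C@@H:4](C(OC)=O)[CH2:6]c1cccc(Cl)c1O[C@H](c1ccc(C)cc1)CCn1ccnc1>>[PdH:1]<-1(<-[CH:6](=[CH:4]1C(OC)=O)c1cccc(Cl)c1O[C@@H](CCn1cncc1)c1ccc(cc1)C)([Br:3])<-[P:5](C)(C)C`

The step is the loss of a beta hydrogen from a palladium alkyl to the metal. Pd1 holds the alkyl carbon C4, which also carries a methyl ester, and C4 is bonded to C6, which carries H6 and an aryl ring. The geometries and energies come from OrbMol v2 (a neural network potential). In the starting complex Pd1 carries trimethylphosphine and bromide. The aryl ring bears a chlorine atom and, on the ring carbon between the chlorine-bearing carbon and the carbon attached to C6, an ether oxygen. That oxygen leads to a stereocentre with a methylphenyl group and a carbon chain ending on a nitrogen of an imidazole ring. The ester on C4 and the aryl ring on C6 stay attached throughout, and this whole tail stands apart from the bond changes drawn.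

Which bonds change? By the drawing, Pd1-H6 forms, and C6-H6 breaks; C6 joins Pd1 as part of the bound alkene. Does anything touch the metal already at the start? It is not drawn, but at the start H6 and C6 are already held by Pd1, an agostic contact. What lies opposite what around Pd1? On Pd1, C4 lies opposite P5 at the start and the former H6 opposite Br3 at the end, and no rearranged form was calculated. And how do the ester and the aryl ring lie on the alkene? The bound alkene ends with its two groups on opposite sides of the double bond.

Now take the lengths in order: the bond that breaks, the bond that forms, then the carbons, then the ligands. Keep the three points apart as you read: before the step, at the saddle point, after the step. C6-H6 moves from 1.22 Å before the step to 1.67 Å at the saddle point. Pd1-H6 is 1.56 Å at the saddle point and 1.53 Å after the step. Pd1-C6 moves from 2.27 Å before the step to 2.24 Å in the transition state. At the transition state Pd1-C4 comes to 2.14 Å; it is 2.04 Å before the step and 2.28 Å after the step. C4-C6 reads 1.41 Å at the saddle, against 1.48 Å before the step and 1.36 Å after the step. Pd1-Br3 goes from 2.43 Å before the step to 2.48 Å in the transition structure and to 2.54 Å after the step. Pd1-P5 goes from 2.33 Å before the step to 2.28 Å at the saddle and to 2.24 Å after the step.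

That leaves the energies, and your question. OrbMol v2 aims to copy ωB97M-V/def2-TZVPD, and a small network taught at this level on similar steps corrected the electronic energies. Zero-point energy is not part of the electronic energies, while a hydrogen moves in this step. Counting starts at the starting minimum, with gas-phase electronic energy. Your answer is that the step has a 2.7 kcal/mol barrier. The path was followed from one initial conformer. The end minus the start is -0.8 kcal/mol, too little to call one the lower. In one direction, forward or back, the barrier is near the error of the method.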